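Begin at the methoxy group of the drawn structure: `c1(Nc2cccc(c2F)Cl)ncnc2cc(OC)[c:7]([O:2][C:5]([N:1]3[C@H:3]4[C@@H](N(C)C[CH2:6]3)C4)=[O:4])cc21`. That group sits on the benzene ring of a quinazoline, and the pyrimidine ring of the same quinazoline carries an amino link to a phenyl ring bearing chlorine and fluorine on neighbouring carbons. Walking the other way from the methoxy carbon, the next ring atom is C7, which holds O2. O2 leads to the carbonyl carbon C5, which also holds O4 and N1. N1 belongs to a piperazine ring, whose far nitrogen carries a methyl group. C6 is a methylene group of that ring, while C3 is shared with a cyclopropane fused onto the piperazine.

The motion is a turn around the bond from carbon to nitrogen in a carbamate. The moving bond is C5-N1, with O4 and O2 at one end and C3 and C6 at the other. The neural network potential OrbMol v2 gave both energies and geometries. The drawing leaves several questions open. Which ring carbon faces O4 at each end of the path? What happens to the length of C5-N1 during the turn, and does N1 keep its shape? Do the neighbouring bonds at C5 respond? What is the barrier, and does either form lie lower?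

The path is read before the turn, at the transition state and after the turn. C6 and C3 trade places: C6 is on the side of O4 before the turn, C3 after the turn. The dihedral angle O4-C5-N1-C6 is about 5° before the turn, 64° in the transition structure and about -175° after the turn. The torsion O4-C5-N1-C3 goes from about 175° before the turn to -65° at the saddle and to about 0° after the turn. At the transition state both groups on N1 lean toward O4, one on each face of the carbonyl plane. The bonds at C5 come next. At the transition state C5-N1 stands at 1.41 Å; it is 1.35 Å before the turn and 1.35 Å after the turn. At the transition state C5-O2 measures 1.35 Å; it is 1.37 Å before the turn and 1.37 Å after the turn. C5-O4 is 1.21 Å before the turn, 1.20 Å in the transition structure and 1.21 Å after the turn. The twist about O2-C5 (zero when flat) is about 5° at all three points. The geometry at N1 completes the picture. Before the turn the total of the bond angles around N1 is 359°, at the saddle point about 335°, after the turn 360°.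

OrbMol v2 was fitted to ωB97M-V/def2-TZVPD. The energies come from the same calculation. Gas-phase electronic energy is meant, counted from the starting form, except where stated. The turn requires a barrier of 18.2 kcal/mol in electronic energy. The path was followed from a single starting conformer. The thermal treatment of the saddle point gives 18.6 kcal/mol as the free energy of activation at 298 K and one atmosphere (Grimme's treatment of low modes). End minus start is 0.9 kcal/mol in electronic energy, too little to call one the lower. In free energy at 298 K, the end minus the start is 0.7 kcal/mol. Just one of the two ways over the top was computed.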